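We put the molecule on the board: `Cc1c[c:4]([NH:7][C:3](=[O:2])[C:5]2=C(c3c(S(=O)([N:1]2C)=O)ccs3)O)[cH:8]cc1`. We begin at the methyl group on the benzene ring and walk around that ring to C4, with C8 beside it. From C4 we step across to N7, which holds H7 and reaches over to C3. C3 carries O2 as its carbonyl oxygen and leads on to C5. C5 sits in a ring, doubly bonded to the carbon that bears the hydroxyl group. That ring also holds the sulfonyl sulfur and N1 with its methyl group, and a thiophene is fused to it.

The motion is a turn around the bond from carbon to nitrogen in an N-aryl amide. The carbonyl end offers O2 and C5 as neighbours, and the nitrogen end offers C4 and H7. A neural network potential named OrbMol v2 gave the energies and structures.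

The drawing leaves several things open, and we write them down as questions. Which group lies beside O2 at each end of the path? Does N7 hold its bonds in a plane on the way up, or does it fold? Does the aryl ring stay put while the amide turns? How far does H7 travel from N1? What does the climb cost, and where does the path come to rest?

We take the three points in turn and start with the groups on N7. C4 and H7 trade places: C4 is on the side of O2 at the outset, H7 at the finish. The dihedral angle O2-C3-N7-H7 passes from about -175° at the outset to 78° at the top and to about 5° at the finish. The torsion O2-C3-N7-C4 passes from about 0° at the outset to -52° at the top and to about -160° at the finish. At the top both groups on N7 lean toward O2, one on each face of the carbonyl plane.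

Now we look along the moving bond and at its neighbour on the carbonyl side. C3-N7 passes from 1.35 Å through 1.43 Å at the top to 1.36 Å. C3-C5 goes from 1.47 Å at the outset to 1.45 Å at the top and to 1.47 Å at the finish.

We move our chalk to the nitrogen. At the top the sum of the three bond angles at N7 comes to about 340°; it is 360° at the outset and 358° at the finish. H7···N1 reads 3.3 Å at the top, against 2.2 Å at the outset and 3.9 Å at the finish. The group joined through C4-N7 turns as well; the twist about C4-N7 (zero when flat) is about 10° at the outset, about 50° at the top and about 50° at the finish.

We finish by writing the energies beside the path. Gas-phase electronic energy is meant, measured from the starting form. The climb from the starting form carries a barrier of 18.5 kcal/mol. A single starting conformer underlies the barrier. The second minimum sits 3.0 kcal/mol above the first. From that second minimum the path faces a return barrier of 15.5 kcal/mol. The potential stands in for ωB97M-V/def2-TZVPD. We leave a further route on the board as a dashed arrow. Just one of the two paths over the top was calculated.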